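The step reads `Br/[CH:1]=[CH:8]/[CH:2]=[CH2:7].c1cc(C[CH:5]=[O:6])ccn1>>Br[C@H:1]1[CH:8]=[CH:2][CH2:7][O:6][C@H:5]1Cc1ccncc1`. A bromine atom sits on C1, one end of the four-carbon chain C1, C8, C2, C7, and the other end, C7, is a methylene end. In the second molecule the aldehyde carbon C5 is double-bonded to O6 and carries a methylene group, which links it to a pyridine ring. As drawn, from left to right, this step is a hetero-Diels-Alder reaction of a diene with a heterodienophile. Two bonds form, C1-C5 and C7-O6, and they close a six-membered ring in which the bromine atom stands on C1 and the group with the pyridine ring stands on the neighbouring C5. C8-C2 rises to a double bond. C1-C8, C2-C7 and C5-O6 each drop to a single bond. At the saddle point the reacting atoms form a ring of six atoms, and the shape is endo.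

The saddle point and the minima on both sides were optimised at B3LYP-D3(BJ)/def2-SVP, and each other level here is a single point on those geometries. How high is the barrier at the geometry's own level, and what do the other levels give for this same saddle point? The setting, unless another is named: electronic energy, B3LYP-D3(BJ)/def2-SVP, the gas phase, with a barrier measured from the separated molecules. The step has a 16.0 kcal/mol barrier at B3LYP-D3(BJ)/def2-SVP in the gas phase, in electronic energy, above the separated molecules. A single point with the same functional and another basis set yields a 15.3 kcal/mol barrier at B3LYP-D3(BJ)/6-31G(d)//B3LYP-D3(BJ)/def2-SVP in the gas phase, in electronic energy, above the separated molecules. A single point with another functional and another basis set returns a 22.7 kcal/mol barrier at ωB97M-V/def2-TZVP//B3LYP-D3(BJ)/def2-SVP in the gas phase, in electronic energy, above the separated molecules.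

Now the reaction energies. The geometry's own level yields a reaction energy of -30.4 kcal/mol at B3LYP-D3(BJ)/def2-SVP in the gas phase, in electronic energy, between the separate, relaxed molecules of the two sides. The single point with the other basis set comes to a reaction energy of -31.1 kcal/mol at B3LYP-D3(BJ)/6-31G(d)//B3LYP-D3(BJ)/def2-SVP in the gas phase, in electronic energy, between the separate, relaxed molecules of the two sides. The single point with the other functional gives a reaction energy of -30.9 kcal/mol at ωB97M-V/def2-TZVP//B3LYP-D3(BJ)/def2-SVP in the gas phase, in electronic energy, between the separate, relaxed molecules of the two sides.

How far does each barrier lie from the one at the geometry's own level? Take the change of basis set: going from B3LYP-D3(BJ)/def2-SVP to B3LYP-D3(BJ)/6-31G(d)//B3LYP-D3(BJ)/def2-SVP, in electronic energy in the gas phase, moves the barrier, counted from the separated molecules, by 0.7 kcal/mol: the two values count as about the same. Then the change of functional and basis set: going from B3LYP-D3(BJ)/def2-SVP to ωB97M-V/def2-TZVP//B3LYP-D3(BJ)/def2-SVP, in electronic energy in the gas phase, raises the barrier, counted from the separated molecules, by 6.7 kcal/mol.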